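Start with what sits on the reacting atoms. In `CC(=O)[N-:9][N+:4](C)=[CH2:7]` the methylene carbon C7 is doubly bonded to N4, which bears a methyl group and a formal positive charge. Next to N4 stands N9, with a formal negative charge and an acetyl group. The partner is the alkyne `CO[C:5]#[C:1]C`: C5 carries a methoxy group and C1 carries a methyl group, and a triple bond joins them.

The product `CO[C:5]1=[C:1](C)[N:9](C(C)=O)[N:4](C)[CH2:7]1` tells which bonds have to change. C7-C5 forms and N9-C1 forms, so a five-membered ring closes. C7-N4 drops to a single bond, C5-C1 drops to a double bond, and the two formal charges are gone. The methoxy-bearing carbon ends up beside the methylene group, and the methyl-bearing carbon ends up beside the acylated nitrogen.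

For anyone planning around this ring closure, the open questions are practical ones. How high is the climb from the two partners, held side by side, to the saddle point? How much energy is set free once the ring is made? And how does the answer depend on the level that is named beside the number?

A word on bookkeeping before any energy: what follows is electronic energy at B3LYP-D3(BJ)/def2-SVP in the gas phase wherever nothing else is named, with each barrier counted from the complex of the two partners. The saddle point and the minima on both sides of it were optimised at B3LYP-D3(BJ)/def2-SVP, and every other level is a single point on those structures.

At the geometry's own level the calculation finds a barrier of 12.2 kcal/mol in electronic energy above the complex of the two partners at B3LYP-D3(BJ)/def2-SVP in the gas phase. The ring closure comes with a -58.0 kcal/mol reaction energy in electronic energy between the minima at the two ends of the path at B3LYP-D3(BJ)/def2-SVP in the gas phase.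

Next comes the level with the related name. Here the result is a barrier of 14.0 kcal/mol in electronic energy above the complex of the two partners at B3LYP/6-31G(d)//B3LYP-D3(BJ)/def2-SVP in the gas phase. As for the shift, set against B3LYP-D3(BJ)/def2-SVP, B3LYP/6-31G(d)//B3LYP-D3(BJ)/def2-SVP raises the barrier, counted from the complex of the two partners, by 1.8 kcal/mol, both in electronic energy in the gas phase. For the whole step this level has a -54.1 kcal/mol reaction energy in electronic energy between the minima at the two ends of the path at B3LYP/6-31G(d)//B3LYP-D3(BJ)/def2-SVP in the gas phase.

The remaining level is of another family. The single points there lead to a barrier of 17.1 kcal/mol in electronic energy above the complex of the two partners at M06-2X/def2-TZVP//B3LYP-D3(BJ)/def2-SVP in the gas phase. They also lead to a -55.7 kcal/mol reaction energy in electronic energy between the minima at the two ends of the path at M06-2X/def2-TZVP//B3LYP-D3(BJ)/def2-SVP in the gas phase. As for the shift here, set against B3LYP-D3(BJ)/def2-SVP, M06-2X/def2-TZVP//B3LYP-D3(BJ)/def2-SVP raises the barrier, counted from the complex of the two partners, by 4.9 kcal/mol, both in electronic energy in the gas phase.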